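`Fc1cccc([C:7]2=[C:4](C(F)(F)F)[C@@H:2]3CC[C@H:5]2[C:9]3=[O:1])c1>>[O+:1]#[C-:9].Fc1cccc([C:7]2=[CH:5]CC[CH:2]=[C:4]2C(F)(F)F)c1`

`FC(F)(F)[C:4]1=[C:7](c2ccoc2)[C@@H:5]2CC[C@H:2]1[C:9]2=[O:1]>>[O+:1]#[C-:9].FC(F)(F)[C:4]1=[CH:2]CC[CH:5]=[C:7]1c1ccoc1`

Each of the two reactions drawn here, read from left to right, is a cheletropic loss of carbon monoxide from a cyclic ketone to a diene.

The single change between the two structures is the group on C7: a 3-fluorophenyl group in the 3-fluorophenyl member, a 3-furyl group in the 3-furyl member. The 3-fluorophenyl group is a benzene ring with one fluorine, joined to C7 through the ring carbon meta to that fluorine. The 3-furyl group is a furan ring, joined to C7 through a carbon that has no bond to the ring oxygen. All else in the two reactants is the same. Each is a bridged bicyclic ketone: a six-membered carbon ring runs through C2, C4, C7, C5 and two methylene carbons, and the carbonyl carbon C9, double-bonded to O1, spans that ring between the bridgehead atoms C2 and C5. C4 and C7 are joined by a double bond, and C4 bears a trifluoromethyl group.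

In both reactions, C5-C9 and C2-C9 break, and C9 leaves with O1 as carbon monoxide. In the same step, C5-C7 and C4-C2 each rise to a double bond, C9-O1 rises to a triple bond, and C7-C4 drops to a single bond. The varied group therefore sits on an atom that breaks no bond to a neighbour but stands at one end of both C5-C7 and C7-C4, directly bonded to C5, one of the two atoms that part from C9. The other product of each reaction is a cyclohexadiene that carries the trifluoromethyl group on C4 and the varied group on C7, with the two methylene carbons linking C2 and C5.

No lower barrier is named where the two lie within 1.0 kcal/mol; no structure is optimised anew for either level: the geometries are those of B3LYP-D3(BJ)/def2-SVP; the barriers are given in electronic energy, in the gas phase; both members' barriers are counted from the reactant at its lowest located minimum.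

At M06-2X/def2-TZVP, the 3-fluorophenyl member has a barrier of 35.3 kcal/mol and the 3-furyl member one of 36.7 kcal/mol; the 3-fluorophenyl member's is the lower by 1.4 kcal/mol.

The 3-fluorophenyl member comes to a barrier of 37.8 kcal/mol at ωB97M-V/def2-TZVP, the 3-furyl member to one of 39.4 kcal/mol; between the two lies a gap of 1.6 kcal/mol, the 3-fluorophenyl member being the lower.

Set against M06-2X/def2-TZVP, ωB97M-V/def2-TZVP moves the 3-fluorophenyl member's barrier by +2.5 kcal/mol and the 3-furyl member's by +2.7 kcal/mol; the gap, the 3-furyl member's barrier less the 3-fluorophenyl member's, goes from +1.4 kcal/mol to +1.6 kcal/mol: a move of 0.2 kcal/mol.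

Among 320 counted pairs that 264 reactions of the class form, the sizes of the moves have these medians: 2.4 kcal/mol for a barrier, 0.2 kcal/mol for a gap; for eight of ten gaps the move is 0.4 kcal/mol or less; counted over the 144 pairs whose gap is called at M06-2X/def2-TZVP: the same order at ωB97M-V/def2-TZVP in 123, the other order in none, too close to call in 21; the count takes in this pair too.

If a further pair of this class is in question, take the gap at M06-2X/def2-TZVP as the estimate of the gap at ωB97M-V/def2-TZVP, usually to within 0.4 kcal/mol; a barrier by itself moves by 2.4 kcal/mol in the median, at least twice as far as a gap (0.2 kcal/mol); the 0.4 kcal/mol comes from the spread of the gaps' moves and says nothing of the error of either level.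

With 0.2 kcal/mol, the move of this pair's gap lies within the allowance of 0.4 kcal/mol; and the order stands: the lower barrier is the 3-fluorophenyl member's at M06-2X/def2-TZVP and at ωB97M-V/def2-TZVP.

How often such an estimate holds was counted on some computed cases of the class; for further cases it may hold less often.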